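`C[C:1](=N)[CH3:2].[H]/N=[C:8](\C)[NH2:5]`

Two bonds have to be made here, C8-C2 and N5-C1, and two have to be broken, C2-C1 and C8-N5. The reaction as drawn is `C[C:1](=N)[CH3:2].[H]/N=[C:8](\C)[NH2:5]>>C[C:8](=N)[CH3:2].[H]/N=[C:1](/C)[NH2:5]`. On the left stand `C[C:1](=N)[CH3:2]`, with C1 carrying two methyl groups and a doubly bonded nitrogen, and `[H]/N=[C:8](\C)[NH2:5]`, with C8 carrying one methyl group, a doubly bonded nitrogen and the amino nitrogen N5. Read plainly, this is a swap: the methyl carbon C2 moves from C1 over to C8, and the amino nitrogen N5 moves from C8 over to C1. Both doubly bonded nitrogens stay where they are, and C1 and C8 each keep their other methyl group. On the right, `CC(C)=N` has the same connectivity as `CC(C)=N`, and `[H]/N=[C:1](/C)[NH2:5]` the same connectivity as `[H]/N=[C:8](\C)[NH2:5]`, so only the labels and the drawn arrangement at the carbon-nitrogen double bond of the second one tell the two sides apart. The reacting atoms C1, C2, C8 and N5 form a ring of four atoms at the transition state.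

A word on the numbers: energies are given in electronic energy at B3LYP-D3(BJ)/def2-SVP in the gas phase, unless something else is named, and a barrier is counted from the complex of the two partners. By bond order is meant the Wiberg bond order in the IAO basis, by charge the IAO charge.

Look at the pair N5 and C1, then at the pair C2 and C1. 24% into the stretch of the path in which the bonds change, the electronic energy at B3LYP-D3(BJ)/def2-SVP in the gas phase stands at 89.0 kcal/mol above the complex of the two partners; C8-C2 is 2.51 Å long (bond order 0.06), N5-C1 is 1.64 Å long (0.64), C2-C1 is 2.04 Å long (0.59), C8-N5 is 1.46 Å long (0.93).

Where on the way does the transition state lie? The transition state comes at 35% of the stretch of the path in which the bonds change. How high is it? The calculation finds a 95.8 kcal/mol barrier in electronic energy above the complex of the two partners at B3LYP-D3(BJ)/def2-SVP in the gas phase, beside a 99.6 kcal/mol barrier in electronic energy above the complex of the two partners at ωB97M-V/def2-TZVP//B3LYP-D3(BJ)/def2-SVP in the gas phase. How far have the four bonds come there, as a group? The four forming and breaking bonds have made 48% of their change in bond order at the transition state, on average: by that measure (under 40% early, over 60% late) it is central; where it lies on the way, in per cent of the stretch, is another measure. The path runs in two stages through a single transition state, with no minimum between them.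

Do the four bonds change together or one after the other? Along the path N5-C1 changes before C8-C2, and along the path C8-N5 lags behind N5-C1. Along the path C2-C1 changes before C8-N5, and along the path C8-N5 lags behind C8-C2. Where on the path is each of the four halfway through its change? N5-C1 is half changed at 22% of the stretch of the path in which the bonds change, and C2-C1 is half changed at 27% of that stretch. On the side of C8, C8-C2 is half changed at 47% of that stretch, and C8-N5 is half changed at 82% of that stretch.

Now turn to C8 and its neighbours C2 and N5. 51% into the stretch of the path in which the bonds change, the electronic energy at B3LYP-D3(BJ)/def2-SVP in the gas phase stands at 87.2 kcal/mol above the complex of the two partners; C8-C2 is 2.03 Å long (bond order 0.60), N5-C1 is 1.49 Å long (0.89), C2-C1 is 2.51 Å long (0.06), C8-N5 is 1.55 Å long (0.79). At 51% of that stretch the path is not yet at its end: the energy there lies 85.0 kcal/mol above the minimum at the product end of the path. Over the whole step the calculation gives a reaction energy of 2.2 kcal/mol in electronic energy between the minima at the two ends of the path at B3LYP-D3(BJ)/def2-SVP in the gas phase.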